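What the forecaster had in hand was the drawn reaction, with its breaking bonds marked; what it lacked was any computed energy, length or bond order. The reaction as drawn is `CO[C:7]1=[C:3](C)[C@@H:4]2[CH:8]=[CH:11][C@@:9]1(C)[O:1][C:2]2=O>>CO[c:7]1[c:9](C)[cH:11][cH:8][cH:4][c:3]1C.O=[C:2]=[O:1]`. As drawn, from left to right, this step is a retro-Diels-Alder loss of carbon dioxide from the bicyclic adduct of a 2-pyrone and an alkyne.

Read from the left, the reactant is a six-membered carbocycle spanned by a lactone bridge. The bridge is attached at two bridgeheads: C4, which carries a hydrogen, is bonded to the carbonyl carbon C2, and C9, which carries a methyl group, is bonded to the ester oxygen O1. C7 bears the methoxy group and shares a drawn double bond with C3, which bears the second methyl group; C8 and C11 share the other drawn double bond. Two bonds break, C4-C2 and C9-O1, and the bridge leaves as carbon dioxide. What remains is a benzene ring carrying the methoxy group between two methyl groups.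

From these structures alone, the forecaster reasoned that the two breaking bonds were not equivalent. Stretching C9-O1 should build positive character at C9, and the forecaster mistakenly thought that this character should spread onto C7 and draw on the lone pair of the methoxy oxygen; C7 is the middle carbon of an allyl unit, so conjugation can carry the charge to C3 but not to C7 or its methoxy group. The departing oxygen was expected to behave as a carboxylate-like acceptor. The forecaster expected C9-O1 to be the bond stretched furthest at the transition state. It reasoned that C4-C2 had less electronic help, and it expected that bond to stretch less. A large driving force should come from the release of a small stable molecule and the gain of the benzene ring. The forecaster thought that this force would pull the geometry toward the reactant side. It argued that both bonds would still have to be stretched considerably, and it concluded that the transition state would be central. From its mistaken premise about the methoxy lone pair, the forecaster assumed that the enol ether would assist the carbon-oxygen cleavage, and it guessed the barrier with that help in mind.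

The calculated path can now be taken bond by bond, and the carbon-oxygen bond of the bridge is the place to start. The path opens with C9-O1 at 1.48 Å at the reactant end of the path, and the saddle structure has C9-O1 at 1.95 Å at the transition state. The forecast of 2.30 Å for C9-O1 is 0.35 Å longer than the calculated value.

The carbon-carbon bond of the bridge comes next. Its values along the path are C4-C2 at 1.55 Å at the reactant end of the path and C4-C2 at 1.70 Å at the transition state. The forecast of 2.02 Å for C4-C2 is 0.32 Å longer than the calculated value.

The saddle structure carries a single imaginary frequency of 465i cm-1. Of the stretching of the two breaking bonds in the imaginary mode, C9-O1 makes up 62%.

Bond orders offer a second view of the same two bonds. Charges are IAO charges and bond orders are Wiberg bond orders in the IAO basis, at B3LYP-D3(BJ)/def2-SVP. The bond order of C4-C2 at the transition state, 0.71, is larger than that of C9-O1, 0.42. C4-C2 stands at 22% of its change in bond order at the transition state, and C9-O1 stands at 51% of its change in bond order. On average the two breaking bonds stand at 37% of their change in bond order. The blind forecast that the transition state would be central does not hold: this is an early transition state. Along the path the bonds change in one stage, and along the path C4-C2 lags behind C9-O1.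

The remaining bonds of the ring and the bridge can be read at the same point. The two bonds drawn double in the reactant appear as C8-C11 with a bond order of 1.74 at the transition state and C3-C7 with a bond order of 1.63. Around C4, the ring bonds are C4-C8 with a bond order of 1.08 and C4-C3 with a bond order of 1.05. Around C9, they are C11-C9 with a bond order of 1.14 and C9-C7 with a bond order of 1.10. Inside the departing bridge the structure has O1-C2 with a bond order of 1.38.

The energies of the step close the account. The level is ωB97M-V/def2-TZVP//B3LYP-D3(BJ)/def2-SVP in the gas phase and the energies are given in electronic energy, unless something else is named; a barrier is counted from the minimum at the reactant end of the path. The step as a whole comes to a reaction energy of -45.2 kcal/mol in electronic energy between the minima at the two ends of the path at ωB97M-V/def2-TZVP//B3LYP-D3(BJ)/def2-SVP in the gas phase. The climb to the saddle point is a barrier of 16.6 kcal/mol in electronic energy above the minimum at the reactant end of the path at ωB97M-V/def2-TZVP//B3LYP-D3(BJ)/def2-SVP in the gas phase. The blind forecast of 27.0 kcal/mol for the barrier in electronic energy above the minimum at the reactant end of the path at ωB97M-V/def2-TZVP//B3LYP-D3(BJ)/def2-SVP in the gas phase lies 10.4 kcal/mol over the calculated value.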